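On seeing `N[NH:5]N` and `C=[CH:7][C:2](N)=O` side by side, the forecaster pictured a ring of four reacting atoms closing in one motion. The drawn structures fix what must happen: N5-C2 forms, H5-C7 forms, N5-H5 breaks, C2-C7 breaks, and the products are `C=[CH2:7]` and `N[C:2](=O)[N:5](N)N`. The forecaster reasoned that the oxygen and the amino group on C2 make that carbon open to attack by the lone pair of N5, but it was mistaken about the amino group, whose π donation makes a carbonyl carbon less electrophilic. It thought that the two neighbouring nitrogens weaken the bond from N5 to its hydrogen, which should help H5 to leave. Against this, the forecaster argued that C7 would accept a hydrogen poorly inside so small a ring, and that the bond to be cut would be strengthened by conjugation of the double bond with the carbonyl group. Poor overlap in a four-membered array should, in the forecaster's view, make the climb costly. From counting bonds the forecaster expected hardly any energetic bias between the two sides. It therefore expected a transition state in the middle of the path, and it expected N5-C2 still long and N5-H5 stretched there.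

What has to be known before any of this can be weighed? The names, to begin with: partner A is `N[NH:5]N`, which bears H5 and N5, and partner B is `C=[CH:7][C:2](N)=O`, which bears C2 and C7. Next, where do the atoms stand at the saddle point? The nitrogen approaching the carbonyl carbon is the natural place to look, and the optimised structure has N5-C2 at 1.71 Å at the transition state. The forecast of 1.75 Å for N5-C2 came out 0.04 Å too long, which counts as a hit. How far has the hydrogen moved away from its nitrogen? The bond starts with N5-H5 at 1.02 Å at the reactant end of the path, and the saddle point shows N5-H5 at 1.22 Å at the transition state. On this second distance, the forecast of 1.35 Å for N5-H5 came out 0.13 Å too long, which counts as a hit. The remaining two sides of the ring are H5-C7 at 1.46 Å and C2-C7 at 2.06 Å.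

Distances alone do not say how much bonding has changed, and a convention is needed: bond orders are Wiberg bond orders in the IAO basis and charges are IAO charges, at B3LYP-D3(BJ)/def2-SVP. Bond by bond, N5-C2 has made 58% of its change in bond order at the transition state, and C2-C7 has made 61% of its change in bond order. For the two bonds to hydrogen, N5-H5 has made 46% of its change in bond order, while H5-C7 has made 34% of its change in bond order. What does that give for the ring as a whole? On average the four forming and breaking bonds stand at 50% of their change in bond order. As to the place of the saddle point on the path, the blind forecast that the transition state would be central holds: the transition state is central.

What moves in the imaginary mode? The saddle point has a single imaginary frequency of 1581i cm-1; of the stretching of the four forming and breaking bonds in the imaginary mode, H5-C7 makes up 59%, and of the stretching of the four forming and breaking bonds in the imaginary mode, N5-H5 makes up 40%.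

Only the height is left, and a height needs a stated footing: what follows is electronic energy at M06-2X/def2-TZVP on geometries from B3LYP-D3(BJ)/def2-SVP in the gas phase wherever nothing else is named, with each barrier counted from the complex of the two partners. How do the two ends of the path compare? Between them lies a -8.9 kcal/mol reaction energy in electronic energy between the minima at the two ends of the path at M06-2X/def2-TZVP//B3LYP-D3(BJ)/def2-SVP in the gas phase. At this level and between these minima, the step is more downhill than the forecaster's guess of hardly any energetic bias. Does the answer depend on the functional? A second functional yields a 75.4 kcal/mol barrier in electronic energy above the complex of the two partners at ωB97M-V/def2-TZVP//B3LYP-D3(BJ)/def2-SVP in the gas phase. The calculation finds a 75.3 kcal/mol barrier in electronic energy above the complex of the two partners at M06-2X/def2-TZVP//B3LYP-D3(BJ)/def2-SVP in the gas phase. The blind forecast of 49.0 kcal/mol for the barrier in electronic energy above the complex of the two partners at M06-2X/def2-TZVP//B3LYP-D3(BJ)/def2-SVP in the gas phase came out 26.3 kcal/mol too low.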